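`[Pd:2](<-[P:4](C1CCCCC1)(C1CCCCC1)c1c(cccc1)-c1c(cccc1OC)OC)([Cl:5])[CH2:3][CH2:6]c1ccc(CC[C@H]2C[C@H](CC(O2)=O)O)c2c1cccc2`

Start with what stays the same on both sides of this step: the naphthalene ring, the chain running from it to the hydroxy lactone, and P4 and Cl5, both still on Pd2. You asked what it costs to pass this hydrogen to the metal, and here is the step: `[Pd:2](<-[P:4](C1CCCCC1)(C1CCCCC1)c1c(cccc1)-c1c(cccc1OC)OC)([Cl:5])[CH2:3][CH2:6]c1ccc(CC[C@H]2C[C@H](CC(O2)=O)O)c2c1cccc2>>[PdH:2]<-1([Cl:5])(<-[CH:6](=[CH2:3]1)c1ccc(CC[C@H]2C[C@H](CC(O2)=O)O)c2c1cccc2)<-[P:4](c1ccccc1-c1c(cccc1OC)OC)(C1CCCCC1)C1CCCCC1`. The step is the loss of a beta hydrogen from a palladium alkyl to the metal. In the starting complex Pd2 holds a dimethoxybiphenylyl dicyclohexylphosphine and chloride. OrbMol v2 (a neural network potential) supplied both geometries and energies. The organic group reaches Pd2 through C3, and its neighbour C6 carries the naphthalene ring. As drawn, Pd2-H6 forms, and C6-H6 breaks; C6 joins Pd2 as part of the bound alkene. The drawing leaves it out, but at the start H6 and C6 are already held by Pd2, an agostic contact. On Pd2, C3 lies opposite P4 at the start and the former H6 opposite Cl5 at the end, and no rearranged form was calculated.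

The forecaster, who saw the kind of step, the drawing and a short note on the start, and no number, reasoned that the start had already paid much of the cost of bringing the hydrogen to the metal, leaving a short slide of H6 from C6 onto Pd2 and a small barrier. It judged C6-H6 weakened by the ring on that secondary benzylic carbon, and it saw the new double bond between C3 and C6 gaining conjugation with that ring. It thought the site opposite the chloride ready to accept a hydride, and it took the alkyl bond opposite the strongly donating phosphorus as weak and strained, with a side-on alkene bringing relief. The large phosphine crowded the metal, it noted, yet the alkene stayed on and no ligand left. Against all this it set the trade of a carbon-hydrogen bond for a palladium-hydride bond and a pi bond of middling strength, along with the lost agostic hold, and it concluded that the step ran slightly uphill. It pictured a fairly late saddle point, with Pd2-H6 almost fully formed and C6-H6 well stretched.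

Your answer lies in the energies. OrbMol v2 imitates ωB97M-V/def2-TZVPD; a small network trained at that level on similar steps corrected its electronic energies. The electronic energies contain no zero-point energy, and a hydrogen moves in this step. Values are gas-phase electronic energy, counted from the starting form. The calculation gives a barrier of 3.0 kcal/mol. The barrier comes from one starting conformer. On the barrier the forecaster offered 5.0 kcal/mol, which is 2.0 kcal/mol too high. Counted from the start, the final form is 8.8 kcal/mol lower. On the end minus the start the forecaster named 2.0 kcal/mol, which is 10.8 kcal/mol too high.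

Now follow the hydrogen as it leaves one atom for the other. In the reactant form C6-H6 is 1.21 Å, at the transition state 1.63 Å. On C6-H6 at the saddle the forecaster gave 1.50 Å, which is 0.13 Å too short. At the saddle point Pd2-H6 is 1.56 Å, in the product form 1.51 Å. For Pd2-H6 at the saddle point the guess stood at 1.60 Å, 0.04 Å too long. Then turn to the carbons that become the alkene. Pd2-C6 passes from 2.34 Å in the reactant form to 2.28 Å at the saddle. In the reactant form Pd2-C3 is 2.01 Å, at the saddle point 2.11 Å, in the product form 2.31 Å. In the reactant form C3-C6 is 1.48 Å, at the saddle point 1.40 Å, in the product form 1.36 Å. The remaining ligands complete the picture. Pd2-P4 runs from 2.42 Å in the reactant form to 2.35 Å in the transition structure and to 2.28 Å in the product form. Pd2-Cl5 is 2.39 Å at the saddle point, against 2.34 Å in the reactant form and 2.43 Å in the product form. The angle P4-Pd2-H6 passes from 92° at the saddle to 79° in the product form. Only this one step of the cycle was computed.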